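A: The forecaster saw only the structures, the bonds that change, the level and the medium, and it saw no number of the calculation. The step in front of it was `Brc1ccc([C@@H:7]([CH:2]=[CH2:6])[S:1][C:8]#[N:3])cc1>>Brc1ccc(/[CH:7]=[CH:2]\[CH2:6][N:3]=[C:8]=[S:1])cc1`.

B: Read the drawing for me.

A: C7 bears the bromophenyl ring, S1 and a vinyl group made of C2 and C6. S1 carries C8, and C8 ends in N3. On the right-hand side N3 sits on C6, and the double bond lies between C7 and C2.

A: The step drawn here, read from left to right, is a [3,3]-sigmatropic rearrangement of an allylic cyanate or thiocyanate to an isocyanate or isothiocyanate.

B: Which bonds are in play?

A: S1-C7 breaks and N3-C6 forms. C2-C6 drops to a single bond and C7-C2 rises to a double bond, while S1-C8 rises to a double bond and C8-N3 drops from a triple to a double bond. At the transition state the reacting atoms S1, C8, N3, C6, C2 and C7 form a ring of six atoms.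

B: What did the forecaster reason toward on the barrier?

A: The forecaster reasoned that the shift would pass through no intermediate and would separate charge only partially. It reasoned that C7, being benzylic, would spread the partial positive character into the arene as the sulfur departs. The forecaster judged that the bromine would do little. It argued that this benzylic assistance and the new conjugation of C7-C2 with the ring should both pull the barrier down.

B: And the two bonds that carry the step?

A: The forecaster pictured S1-C7 as strongly stretched at the transition state, with the benzylic help allowing that extension. It expected N3-C6 to stay long, with the nitrogen lone pair already overlapping the alkene terminus.

B: The overall look of the transition state?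

A: The forecaster reasoned that an advanced sulfur stretch and a lagging nitrogen bond would balance out to a central transition state.

B: Then to the calculation. Start with the bond that breaks.

A: The calculation starts from S1-C7 at 1.90 Å at the reactant end of the path. Next comes S1-C7 at 2.70 Å at the transition state. The forecast of 2.55 Å for S1-C7 is 0.15 Å shorter than the calculated value and counts as a hit.

B: The bond that forms?

A: The path finishes with N3-C6 at 1.44 Å at the product end of the path. The optimised structure of the saddle point has N3-C6 at 2.26 Å at the transition state. The forecast of 2.25 Å for N3-C6 is 0.01 Å shorter than the calculated value and counts as a hit.

B: Is that saddle point a true one, and what moves in it?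

A: The calculation finds a single imaginary frequency of 222i cm-1. N3-C6 makes up 73% of the stretching of the two forming and breaking bonds in the imaginary mode, and S1-C7 makes up 27% of the stretching of the two forming and breaking bonds in the imaginary mode.

B: How high is the climb?

A: The setting, unless another is named: electronic energy, B3LYP-D3(BJ)/def2-SVP, the gas phase, with a barrier measured from the reactant at its lowest located minimum. The step comes with a reaction energy of -14.9 kcal/mol at B3LYP-D3(BJ)/def2-SVP in the gas phase, in electronic energy, between the reactant and the product, each at its lowest located minimum. The calculation puts the climb at a barrier of 15.0 kcal/mol at B3LYP-D3(BJ)/def2-SVP in the gas phase, in electronic energy, above the reactant at its lowest located minimum. The blind forecast of 24.0 kcal/mol for the barrier in electronic energy above the reactant at its lowest located minimum at B3LYP-D3(BJ)/def2-SVP in the gas phase lies 9.0 kcal/mol over the calculated value.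

B: That leaves the position of the transition state.

A: By bond order is meant the Wiberg bond order in the IAO basis, by charge the IAO charge. The saddle point carries an N3-C6 bond order of 0.24 at the transition state and an S1-C7 bond order of 0.26.

B: And the allyl carbons between those two ends?

A: There the structure has a C7-C2 bond order of 1.43 and a C2-C6 bond order of 1.50.

B: How far have the two main bonds come?

A: N3-C6 has made 24% of its change in bond order, and S1-C7 has made 71% of its change in bond order. The two forming and breaking bonds have made 47% of their change in bond order on average. The computed structure also has a synchronicity of 0.51 at the transition state. The blind forecast that the transition state would be central holds: this is a central transition state. With the geometries unchanged, a better level, ωB97M-V/def2-TZVP, gives this step a barrier of 25.8 kcal/mol and a reaction energy of -6.0 kcal/mol.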